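A: The forecaster thought of the six-membered ring at once on seeing this step: `CC(=O)[C:5]1=[CH:2][C@H:9](C)[C:3](=O)[O:6][CH2:8]1>>CC(=O)[C:5](/[CH:2]=[CH:9]/C)=[CH2:8].O=[C:3]=[O:6]`.

B: Read me the ring as drawn.

A: Going round it, there are C5, C2, C9, C3, O6 and C8, and then C5 again. C5 bears the acetyl group and holds the ring's double bond to C2. C9 bears the methyl group, and C3 is the carbonyl carbon joined to O6.

B: What must change to reach the right-hand side?

A: C9-C3 and C8-O6 break. C9-C2 and C5-C8 rise to double bonds, and C2-C5 drops to a single bond. O6-C3 rises to a double bond in the carbon dioxide that leaves.

B: Does the step have a name?

A: The step drawn here, read from left to right, is a retro-hetero-Diels-Alder loss of carbon dioxide from a 3,6-dihydro-2-pyranone to a diene.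

B: What did the forecaster make of the electrons?

A: The forecaster pictured them moving round the ring in one cyclic shift. No intermediate would lie on that route.

B: Would the two breaking bonds be alike?

A: The forecaster judged them unequal. It expected C8-O6 to be weaker and more polarizable than C9-C3. It expected C8-O6 to be stretched further at the saddle point and C9-C3 to lag.

B: And the height of the climb?

A: The forecaster argued that breaking two single bonds at once should cost energy. The acetyl group on C5 should ease the climb somewhat by conjugating with the growing diene. The methyl group on C9 should help through mild electron donation.

B: Where on the path would the saddle point lie?

A: The forecaster expected both bonds to be partly broken there and the diene to be only partly planar. It concluded that the transition state should sit near the middle of the path.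

B: Now to the calculation. What are the energies?

A: What follows is electronic energy at ωB97M-V/def2-TZVP on geometries from B3LYP-D3(BJ)/def2-SVP in the gas phase wherever nothing else is named, with each barrier counted from the reactant at its lowest located minimum. The calculation places the step at a reaction energy in electronic energy between the separate, relaxed molecules of the two sides at ωB97M-V/def2-TZVP//B3LYP-D3(BJ)/def2-SVP in the gas phase that comes to 4.1 kcal/mol.

B: And the climb itself?

A: The computed step has a barrier in electronic energy above the reactant at its lowest located minimum at ωB97M-V/def2-TZVP//B3LYP-D3(BJ)/def2-SVP in the gas phase that comes to 44.4 kcal/mol. The blind forecast of 33.0 kcal/mol for the barrier in electronic energy above the reactant at its lowest located minimum at ωB97M-V/def2-TZVP//B3LYP-D3(BJ)/def2-SVP in the gas phase was 11.4 kcal/mol too low.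

B: What happens at the carbon-carbon bond?

A: The optimised structures have a C9-C3 distance of 1.53 Å at the reactant end of the path and a C9-C3 distance of 1.88 Å at the transition state. The forecast of 2.25 Å for C9-C3 was 0.37 Å too long.

B: And at the carbon-oxygen bond?

A: Here the calculation has a C8-O6 distance of 1.43 Å at the reactant end of the path and a C8-O6 distance of 2.06 Å at the transition state. For this bond, the forecast of 2.05 Å for C8-O6 was 0.01 Å too short, which counts as a hit.

B: What kind of saddle point is it?

A: It has a single imaginary frequency of 614i cm-1. C9-C3 makes up 66% of the stretching of the two breaking bonds in the imaginary mode, and C8-O6 makes up 34% of the stretching of the two breaking bonds in the imaginary mode.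

B: How far have the bonds come there?

A: Charges are IAO charges and bond orders are Wiberg bond orders in the IAO basis, at B3LYP-D3(BJ)/def2-SVP. The two breaking bonds give a plain comparison: the bond order of C8-O6 at the transition state, 0.33, is smaller than that of C9-C3, 0.52. C9-C3 stands at 45% of its change in bond order at the transition state, and C8-O6 stands at 64% of its change in bond order. At the transition state, C8-O6 is further along than C9-C3.

B: What about the rest of the ring?

A: The carbons of the diene carry a C9-C2 bond order of 1.35 at the transition state, a C5-C8 bond order of 1.43 and a C2-C5 bond order of 1.34. The departing carbon dioxide has an O6-C3 bond order of 1.52.

B: And the charges on the atoms of that fragment?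

A: The oxygen appears as O6 with a charge of -0.33 e at the reactant end of the path and O6 with a charge of -0.40 e at the transition state. Its carbon partner appears as C3 with a charge of 0.51 e at the reactant end of the path and C3 with a charge of 0.54 e at the transition state.

B: Where does that leave the saddle point on the path?

A: On average the two breaking bonds stand at 55% of their change in bond order, and along the path the bonds change in one stage. On its position, the blind forecast that the transition state would be central holds: the saddle point is central.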